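Let us begin at the reactant end of the path, before any bond has started to change. You have the whole step in front of you as drawn: `C/[C:9](=[CH:3]/[C:1](c1c(F)c(F)c(F)c(F)c1F)=[O:4])[O:5][CH:7]=O>>C[C:9](/[CH:3]=[C:1](/c1c(F)c(F)c(F)c(F)c1F)[O:4][CH:7]=O)=[O:5]`. The molecule on the left is `C/C(=C/C(=O)c1c(F)c(F)c(F)c(F)c1F)OC=O`, and the molecule on the right is `CC(=O)/C=C(\OC=O)c1c(F)c(F)c(F)c(F)c1F`. The step drawn here, read from left to right, is a 1,5-shift of an acyl group between the two oxygens of an enol ester of a 1,3-dicarbonyl compound.

So what do you see on the left? Take the chain of five atoms O5, C9, C3, C1, O4 and walk along it. O5 is joined by single bonds to C9 and to C7. C9 bears a methyl group and is joined to C3 by a double bond. C3 bears one hydrogen and is joined to C1 by a single bond. C1 is a carbonyl carbon: it holds O4 by a double bond and bears a pentafluorophenyl ring, a benzene ring with fluorine on each of its five free positions.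

And which group moves? It is the formyl group: C7, with its hydrogen and its own doubly bonded oxygen, and that oxygen stays on C7 from left to right. On the left, C7 hangs on O5, and O4 is a plain carbonyl oxygen.

Now read the right side. C7 hangs on O4, and O5 is the carbonyl oxygen on C9. The methyl group is still on C9, the pentafluorophenyl ring is still on C1, and C3 still bears its one hydrogen.

Which bonds must change to get you there? One bond forms and one breaks: O4-C7 is the new bond, and O5-C7 breaks. Four more change along the chain. C1-C3 rises to a double bond, and C9-O5 rises to a double bond. O4-C1 drops to a single bond, and C3-C9 drops to a single bond.

What stands at the two ends of the chain? The oxygen that gives up the formyl group lies on the carbon with the methyl group. The oxygen that takes it up lies on the carbon with the pentafluorophenyl ring. How far a bond has come means the share that it has made of its change in Wiberg bond order between the path's two ends; energies are electronic, at B3LYP-D3(BJ)/def2-SVP, in the gas phase, counted from the minimum at the reactant end of the path. 11.5 kcal/mol up to the saddle point, -0.2 kcal/mol from end to end of the path. The saddle point has O4-C7 at 1.69 Å (bond order 0.52) and O5-C7 at 1.70 Å (bond order 0.52). On the mean the two forming and breaking bonds have come 51% of their way at the saddle point; the 175 steps of its class computed alike show a median of 50%, eight of ten between 49% and 51%: this step lies at the upper edge of that span, within a point of its end. These steps split at their median reaction energy, +0.3 kcal/mol: the half with the lower reaction energies has its saddle points at a median of 50%, the other half at 50%: within a point of each other: in this class the two halves do not part; this step is of the half with the lower reaction energies. Its class beside two others computed alike, in the order of their median reaction energies; each gives that median and the median of how far the bonds have come at the saddle points: 47 steps of the kind a 1,3-dipolar cycloaddition of a nitrile ylide to an alkyne: -91.4 kcal/mol, 16%; 327 steps of the kind a retro-Diels-Alder loss of dinitrogen from a 3,6-dihydropyridazine to a diene: -31.5 kcal/mol, 39%; this step's own class, 175 steps: +0.3 kcal/mol, 50%. A next step of this step's class has one point to allow for around the class's median: eight of ten or more of its steps keep within that.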